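What number is "the barrier" of the step drawn below, given that one saddle point can be quoted in several kinds of energy, at several levels and in several media?

The reaction as drawn is `Fc1c(F)c(F)c(C[C:2]#[CH:6])c(F)c1F.C[S:4][OH:9]>>C[S@@:4]([C:2](Cc1c(F)c(F)c(F)c(F)c1F)=[CH2:6])=[O:9]`. In the first molecule, C2 and C6 are the two alkyne carbons: C6 is the terminal carbon and carries its own hydrogen, while C2 carries a methylene group that leads to a pentafluorophenyl ring. In the second molecule, S4 carries a methyl group and O9, and O9 carries H9. On the product side, C6-H9 and C2-S4 are new bonds, the O9-H9 bond is lost, S4-O9 goes from single to double, and C6-C2 is drawn double where the alkyne has it triple. The step drawn here, read from left to right, is a syn addition of a sulfenic acid to an alkyne over five centres, giving the vinyl sulfoxide.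

How high does the saddle point stand above the two molecules? How far does that figure move with the kind of energy, with the level and with the medium? Where does the step end?

What follows is electronic energy at ωB97M-V/def2-TZVP on geometries from B3LYP-D3(BJ)/def2-SVP in the gas phase wherever nothing else is named, with each barrier counted from the separated molecules. In the calculation, the starting figure is a barrier above the separated molecules, in electronic energy at ωB97M-V/def2-TZVP//B3LYP-D3(BJ)/def2-SVP in the gas phase that comes to 10.8 kcal/mol. One rung along the kinds of energy, the saddle point has a barrier above the separated molecules, in electronic energy with zero-point energy at ωB97M-V/def2-TZVP//B3LYP-D3(BJ)/def2-SVP in the gas phase that comes to 9.5 kcal/mol. The enthalpy of activation is the enthalpy of the saddle point minus that of the separated molecules. The next rung brings a barrier above the separated molecules, in enthalpy at ωB97M-V/def2-TZVP//B3LYP-D3(BJ)/def2-SVP in the gas phase that comes to 8.8 kcal/mol.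

Free energy comes in four forms here, set by the treatment of low modes and by the standard state. The plain harmonic treatment opens with a barrier above the separated molecules, in free energy (harmonic, 1 atm) at ωB97M-V/def2-TZVP//B3LYP-D3(BJ)/def2-SVP in the gas phase that comes to 22.7 kcal/mol. Its counterpart at the other standard state is a barrier above the separated molecules, in free energy (harmonic, 1 M) at ωB97M-V/def2-TZVP//B3LYP-D3(BJ)/def2-SVP in the gas phase that comes to 20.8 kcal/mol. Switching the low modes brings a barrier above the separated molecules, in free energy (low modes after Grimme, 1 atm) at ωB97M-V/def2-TZVP//B3LYP-D3(BJ)/def2-SVP in the gas phase that comes to 23.2 kcal/mol. With that treatment kept and the standard state changed, the step has a barrier above the separated molecules, in free energy (low modes after Grimme, 1 M) at ωB97M-V/def2-TZVP//B3LYP-D3(BJ)/def2-SVP in the gas phase that comes to 21.3 kcal/mol.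

Which values do other levels give on the same geometries? With the saddle point and the minima on both sides kept as optimised at B3LYP-D3(BJ)/def2-SVP, the barrier in electronic energy above the separated molecules in the gas phase comes to 4.2 kcal/mol at B3LYP-D3(BJ)/def2-SVP, 11.5 kcal/mol at M06-2X/def2-TZVP, 14.1 kcal/mol at ωB97X-D/6-311+G(d,p) and 10.8 kcal/mol at ωB97M-V/def2-TZVP. Against the geometry's own level, in electronic energy in the gas phase, the change from B3LYP-D3(BJ)/def2-SVP to M06-2X/def2-TZVP//B3LYP-D3(BJ)/def2-SVP raises the barrier, counted from the separated molecules, by 7.3 kcal/mol. In the second comparison, in electronic energy in the gas phase, the change from B3LYP-D3(BJ)/def2-SVP to ωB97X-D/6-311+G(d,p)//B3LYP-D3(BJ)/def2-SVP raises the barrier, counted from the separated molecules, by 9.9 kcal/mol.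

What do continuum media do to the barrier? Two media enter the calculation, each through two models. For the first, at B3LYP-D3(BJ)/def2-SVP, in electronic energy, a conductor-like polarizable continuum model of acetonitrile in place of the gas phase raises the barrier, counted from the separated molecules, by 3.2 kcal/mol. With its second model, at B3LYP-D3(BJ)/def2-SVP, in electronic energy, the SMD (solvation model based on density) continuum model of acetonitrile in place of the gas phase raises the barrier, counted from the separated molecules, by 3.1 kcal/mol. For the second medium, at B3LYP-D3(BJ)/def2-SVP, in electronic energy, a conductor-like polarizable continuum model of toluene in place of the gas phase raises the barrier, counted from the separated molecules, by 1.9 kcal/mol. In the last of the four, at B3LYP-D3(BJ)/def2-SVP, in electronic energy, the SMD (solvation model based on density) continuum model of toluene in place of the gas phase raises the barrier, counted from the separated molecules, by 1.9 kcal/mol.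

There remains the far end of the path. The path carries a -17.3 kcal/mol reaction energy between the minima at the two ends of the path, in electronic energy at B3LYP-D3(BJ)/def2-SVP in the gas phase. The step ends on a -24.8 kcal/mol reaction energy between the minima at the two ends of the path, in electronic energy at ωB97M-V/def2-TZVP//B3LYP-D3(BJ)/def2-SVP in the gas phase.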